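Two phenyl rings flank the reacting atoms of `c1ccc(/[N:1]=[CH:8]/[O:4][c:7]2ccccc2)cc1>>c1ccc([N:1]([CH:8]=[O:4])[c:7]2ccccc2)cc1`: one is attached to N1, the other to O4 through its ring carbon C7. As drawn, from left to right, this step is a Chapman rearrangement. The reactant is an imidate assembled around one carbon, C8, which carries a hydrogen, a double bond to N1 and a single bond to O4. N1 has two bonding partners, its phenyl ring and C8. O4 also has two partners, bridging C8 and C7. C7 belongs to the second phenyl ring: it has two ring neighbours, each bearing a hydrogen, and O4 is its one substituent. Both rings are six-membered benzene rings, neither carries a further substituent, and no atom bears a formal charge. Along the chain that links the rings, the ring carbon attached to N1 and the ring carbon C7 are separated by three atoms: N1, C8 and O4. N1 and C7 are separated by two of these, C8 and O4, and no bond joins them in the reactant. Four bonds change between the two structures. C7-O4 breaks and C7-N1 forms, and C7 exchanges its oxygen substituent for a nitrogen substituent. C8-N1 drops to a single bond, and O4-C8 rises to a double bond. The hydrogen on C8 stays in place, and no bond inside either ring changes as drawn. Reactant and product are isomers, each with the same two rings. The product is a formamide: N1 now bears both phenyl rings as well as C8, and C8 bears its hydrogen and a doubly bonded O4, which has lost its bond to the ring. In this class one molecule passes through the saddle point; level, geometries and harmonic frequencies: B3LYP-D3(BJ)/def2-SVP; an ideal gas, 298.15 K, 1 atm; barriers count from the reactant at its lowest located minimum. Added here are the changes in zero-point energy and thermal enthalpy and the entropy term, which is minus the temperature times the change in entropy. In electronic energy 44.6 kcal/mol, in free energy 43.1 kcal/mol: this reaction's correction comes to -1.5 kcal/mol. Four in five of 127 counted reactions of the class show a correction from -1.7 kcal/mol to -0.5 kcal/mol, median -1.0 kcal/mol; here it lies inside that range. A margin of 0.7 kcal/mol around the electronic barrier less 1.0 kcal/mol took in at least four in five of these reactions: keep it for a further reaction. 44.6 kcal/mol less 1.0 kcal/mol leaves 43.6 kcal/mol; computed: 43.1 kcal/mol; the gap, 0.5 kcal/mol, lies inside the margin.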